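State how high the barrier of the step `Fc1c(F)c(F)c([C:4]#[CH:6])c(F)c1F.Cl[B:9](Cl)[Cl:5]>>Fc1c(F)c(F)c(/[C:4](=[CH:6]/[B:9](Cl)Cl)[Cl:5])c(F)c1F` is, and from which starting point and at which level each quoted number holds.

Two bonds form, C6-B9 and C4-Cl5, and one breaks, B9-Cl5. The alkyne carbons C4 and C6 are triply bonded on the left and doubly bonded on the right. C4 carries the ring with its five fluorine atoms, and C6 carries the hydrogen. Cl5 passes from boron to C4, B9 ends up on C6 with its other two chlorine atoms, and the ring stays as drawn. The step drawn here, read from left to right, is a haloboration of an alkyne, boron and the halogen adding to one side over four centres.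

Two separate molecules enter this step, and that opens several questions. Which energy of the saddle point is meant by the barrier, and above what? How far does the number move with the starting point? What do other levels make of the same geometries?

For the answer, unless the sentence names something else, read every energy as electronic energy at ωB97M-V/def2-TZVP on geometries from B3LYP-D3(BJ)/def2-SVP in the gas phase and every barrier as measured from the separated molecules. The saddle point of this step carries a 15.4 kcal/mol barrier above the separated molecules, in electronic energy at ωB97M-V/def2-TZVP//B3LYP-D3(BJ)/def2-SVP in the gas phase.

The same saddle point also carries a 20.8 kcal/mol barrier above the complex of the two partners, in electronic energy at ωB97M-V/def2-TZVP//B3LYP-D3(BJ)/def2-SVP in the gas phase. How far apart do the two starting points lie at the level of the geometries? Counted from the complex of the two partners the barrier in electronic energy at B3LYP-D3(BJ)/def2-SVP in the gas phase is 8.0 kcal/mol higher than counted from the separated molecules. One caution: in a basis of this size each partner borrows the other's basis functions once the two are close, which lowers the complex and the transition state by a few kcal/mol against the separated molecules (basis-set superposition).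

Now the level of theory. The structures stay fixed, and the energy evaluated on them is what varies. Side by side, on the geometries optimised at B3LYP-D3(BJ)/def2-SVP, the saddle point's and those of the minima on both sides, the barrier in electronic energy above the separated molecules in the gas phase comes to 10.3 kcal/mol at B3LYP-D3(BJ)/def2-SVP, 13.7 kcal/mol at B3LYP-D3(BJ)/def2-TZVP, 14.8 kcal/mol at M06-2X/6-31G(d), 7.5 kcal/mol at PBE0-D3(BJ)/def2-SVP and 15.4 kcal/mol at ωB97M-V/def2-TZVP.

Each alternative can be read against the level of the geometries. One at a time, in electronic energy in the gas phase, the change from B3LYP-D3(BJ)/def2-SVP to B3LYP-D3(BJ)/def2-TZVP//B3LYP-D3(BJ)/def2-SVP raises the barrier, counted from the separated molecules, by 3.4 kcal/mol. Next, in electronic energy in the gas phase, the change from B3LYP-D3(BJ)/def2-SVP to M06-2X/6-31G(d)//B3LYP-D3(BJ)/def2-SVP raises the barrier, counted from the separated molecules, by 4.5 kcal/mol. Last, in electronic energy in the gas phase, the change from B3LYP-D3(BJ)/def2-SVP to PBE0-D3(BJ)/def2-SVP//B3LYP-D3(BJ)/def2-SVP lowers the barrier, counted from the separated molecules, by 2.8 kcal/mol.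

Where does the step lead? The step ends with a -10.5 kcal/mol reaction energy between the minima at the two ends of the path, in electronic energy at ωB97M-V/def2-TZVP//B3LYP-D3(BJ)/def2-SVP in the gas phase. The path has a -10.8 kcal/mol reaction energy between the minima at the two ends of the path, in electronic energy at B3LYP-D3(BJ)/def2-SVP in the gas phase.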